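What happens at the boron atom in this step, and what margin do I keep on a further one?

Start with the groups at the reacting atoms of the reactant, `C/[CH:7]=[CH:9]/[CH2:2][B:5]1OCCO1`: the methylene carbon C2 carries boron B5 and is joined to C9, and C9 is double-bonded to C7, which bears a methyl group. That double bond is drawn trans. The boron belongs to a five-membered ring with two oxygen atoms and two carbon atoms. The product is its isomer `C[C@@H:7]([CH:9]=[CH2:2])[B:5]1OCCO1`. As drawn, from left to right, this step is a 1,3-borotropic shift of an allylboron compound.

On the product side the B5-C7 bond is new and the B5-C2 bond is gone: boron passes from C2 to C7. C2-C9 rises to a double bond, and C9-C7 drops to a single bond. In the product C7 holds the methyl group, one hydrogen, B5 and C9, and is drawn as a stereocentre, while C2 is a terminal methylene.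

Reaction energies are differences between the reactant and the product, each at its lowest located minimum; only the level of the energy changes: the geometries are those of B3LYP-D3(BJ)/def2-SVP; the comparison is of electronic energies in the gas phase. At B3LYP/def2-SVP this step's reaction energy is 4.6 kcal/mol; at B3LYP-D3(BJ)/def2-SVP it is 3.5 kcal/mol: a shift of -1.1 kcal/mol. In this class, with 211 steps counted, shifts run from -2.9 kcal/mol to -0.8 kcal/mol in eight cases of ten, with a median of -1.9 kcal/mol; this step, one of those counted, lies inside that span. On a further step of the class, take 1.9 kcal/mol off its reaction energy at B3LYP/def2-SVP to estimate the one at B3LYP-D3(BJ)/def2-SVP, give or take 1.1 kcal/mol, as far as that span reaches from the median; it is the shift's spread that the margin measures: how near either level comes to the true value is another matter. For this step the rule yields 4.6 kcal/mol less 1.9 kcal/mol, that is 2.7 kcal/mol, against 3.5 kcal/mol at B3LYP-D3(BJ)/def2-SVP, 0.8 kcal/mol away, inside the margin.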